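Take first what the drawings settle. The methyl member is `C/[N+:6]([CH2-:4])=[CH:9]/C.FC(F)(F)[CH:2]=[CH2:3]>>C[N:6]1[CH2:4][CH2:3][C@H:2](C(F)(F)F)[C@@H:9]1C`. The acetyl member has `[CH2-:4]/[N+:6](C)=[CH:9]\[C:1](C)=O` as its dipole, with the same alkene `[CH2:3]=[CH:2]C(F)(F)F`. As drawn, C9 is double-bonded to N6, which carries a positive formal charge, and C4 carries a negative one. C9 holds the methyl group in one member and the acetyl group in the other, and C9 is itself an atom that gains a bond. C2 holds the trifluoromethyl group. The bonds C9-C2 and C4-C3 form, so a ring of five atoms closes through N6.

What might such a change do? The forecaster reasoned that the acetyl group would spread the dipole's negative charge over its carbonyl. It reasoned that this would lower the dipole's highest occupied orbital and enlarge the frontier-orbital gap with the alkene. The forecaster also expected C9 to sacrifice part of that conjugation at the transition state. The methyl group should instead raise the occupied orbital and leave the dipole less stabilised. The forecaster expected the methyl member to have the lower barrier by a clear margin.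

The setting, unless another is named: electronic energy, ωB97M-V/def2-TZVP//B3LYP-D3(BJ)/def2-SVP, the gas phase, with a barrier measured from the separated molecules. The blind forecast that the methyl member would have the lower barrier holds: the barrier in electronic energy above the separated molecules at ωB97M-V/def2-TZVP//B3LYP-D3(BJ)/def2-SVP in the gas phase for the methyl member, -3.5 kcal/mol, is lower than that for the acetyl member, 3.7 kcal/mol. On the size of the difference, the blind forecast of 4.0 kcal/mol for the gap by which the methyl member would lie below the other, both barriers taken in electronic energy above the separated molecules at ωB97M-V/def2-TZVP//B3LYP-D3(BJ)/def2-SVP in the gas phase, came out 3.2 kcal/mol too small. What, then, separates the two? The barrier in electronic energy above the separated molecules at ωB97M-V/def2-TZVP//B3LYP-D3(BJ)/def2-SVP in the gas phase of the methyl member lies 7.2 kcal/mol below that of the acetyl member. The same comparison can be made with the method that gave the geometries: the barrier in electronic energy above the separated molecules at B3LYP-D3(BJ)/def2-SVP in the gas phase for the methyl member, -7.7 kcal/mol, is lower than that for the acetyl member, -1.6 kcal/mol.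

What do the transition states look like? The changed group stands on C9. The next bond to ask about is C9-C2. How long is it in each member? C9-C2 at the transition state of the methyl member, 2.63 Å, is longer than that bond at the transition state of the acetyl member, 2.57 Å. What of C4-C3, the other new bond? C4-C3 at the transition state of the methyl member, 2.47 Å, is longer than that bond at the transition state of the acetyl member, 2.24 Å.

Distance is one measure of how far a bond has come; bond order is another. By bond order is meant the Wiberg bond order in the IAO basis, at B3LYP-D3(BJ)/def2-SVP. Where do the two saddle points stand on the path? The transition state is early in both members. How evenly do the two forming bonds change? The synchronicity at the transition state of the acetyl member, 0.80, and that at the transition state of the methyl member, 0.85, are about the same. And where does each step end? The reaction energy in electronic energy between the separate, relaxed molecules of the two sides at ωB97M-V/def2-TZVP//B3LYP-D3(BJ)/def2-SVP in the gas phase for the methyl member, -73.0 kcal/mol, is lower than that for the acetyl member, -57.8 kcal/mol.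

How far have the two forming bonds come on average? The mean share of their change in bond order that the two forming bonds have made at the transition state of the methyl member, 17%, is smaller than that at the transition state of the acetyl member, 28%. Does that share go along with the barrier in this pair?

In this pair the lower barrier in electronic energy above the separated molecules at ωB97M-V/def2-TZVP//B3LYP-D3(BJ)/def2-SVP in the gas phase goes with the smaller mean share of their change in bond order that the two forming bonds have made at the transition state.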